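On seeing the two structures, the forecaster thought of a concerted group transfer, with the carbon-oxygen bond of the ester adding across one double bond of the allene. Partner A is `C[O:8][C:7](=O)CN`, which bears C7 and O8, and partner B is `C=[C:9]=[CH2:4]`, which bears C4 and C9. In the drawn structures, C7 carries O8 and a carbonyl oxygen, and C9 is the central carbon of the allene, with C4 at one end. The drawn product tells what must happen: C4-C7 forms, C9-O8 forms, C7-O8 breaks, and C4-C9 drops to a single bond. The reacting atoms C4, C7, O8 and C9 make up a ring of four atoms at the transition state.

How hard should such a step be? The forecaster reasoned that a four-center addition of this kind would be strongly disfavored by its orbitals, with nothing at hand to relieve that. It thought that the carbonyl oxygen on C7 could support the acyl carbon as the methoxy group left, and that C9 would be the natural site for the incoming oxygen. It concluded that these features would lower the cost somewhat, and that the step would still have to pay for a strong acyl-oxygen bond and a cumulated double bond in a four-membered array.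

And where on the path should the transition state lie? The forecaster reasoned that the reaction would be close to thermoneutral overall, since a carbon-oxygen bond and a pi bond would be traded for a new carbon-carbon bond and a new carbon-oxygen bond. It concluded that the transition state should be central, roughly midway along the path. It expected the breaking C7-O8 to be strongly stretched, and it expected the forming C9-O8 to have the same length.

Each of these claims needs a number before it can be weighed. The level is M06-2X/def2-TZVP//B3LYP-D3(BJ)/def2-SVP in the gas phase and the energies are given in electronic energy, unless something else is named; a barrier is counted from the complex of the two partners. What does it cost to bend the two partners into their shapes at the transition state? The electronic distortion energy of partner A at B3LYP-D3(BJ)/def2-SVP in the gas phase, 37.1 kcal/mol, is larger than that of partner B, 12.1 kcal/mol. The 37.1 kcal/mol of electronic energy to distort partner A, the 12.1 kcal/mol of electronic energy to distort partner B and the electronic interaction energy of 0.5 kcal/mol between them add up to the barrier of 49.7 kcal/mol in electronic energy above the separated molecules at B3LYP-D3(BJ)/def2-SVP in the gas phase. And how high is the step itself? The calculation arrives at a barrier of 57.8 kcal/mol in electronic energy above the complex of the two partners at M06-2X/def2-TZVP//B3LYP-D3(BJ)/def2-SVP in the gas phase. The blind forecast of 55.0 kcal/mol for the barrier in electronic energy above the complex of the two partners at M06-2X/def2-TZVP//B3LYP-D3(BJ)/def2-SVP in the gas phase was 2.8 kcal/mol too low.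

Now the bond that has to break. The optimised structures have a C7-O8 distance of 1.34 Å at the reactant end of the path and a C7-O8 distance of 1.63 Å at the transition state. The forecast of 1.95 Å for C7-O8 was 0.32 Å too long. What of the contact that O8 makes with its new partner? The product end of the path has a C9-O8 distance of 1.36 Å at the product end of the path, and the transition state has a C9-O8 distance of 1.99 Å at the transition state. The forecast of 1.95 Å for C9-O8 was 0.04 Å too short, which counts as a hit. That leaves C4-C7, with a C4-C7 distance of 1.53 Å at the product end of the path and a C4-C7 distance of 1.92 Å at the transition state.

Lengths are one measure, and the electrons are another. The bond orders are of Wiberg's kind, in the IAO basis and the charges are IAO charges, at B3LYP-D3(BJ)/def2-SVP. Which pair of frontier orbitals stands closer? The gap from the HOMO of partner B to the LUMO of partner A at B3LYP-D3(BJ)/def2-SVP, 7.6 eV, is larger than the gap from the HOMO of partner A to the LUMO of partner B at B3LYP-D3(BJ)/def2-SVP, 6.8 eV. Does charge pass between the two partners on the way up? Partner B has given up 0.18 e of charge at the transition state, and partner A has taken up 0.18 e of charge at the transition state. What happens on the central carbon of the allene? For C9, the path opens with 0.04 e on C9 at the reactant end of the path, and the transition state has 0.22 e on C9 at the transition state.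

How much bonding does each contact hold at that point? The transition state carries a bond order of 0.47 for C4-C7, a bond order of 0.29 for C9-O8 and a bond order of 0.62 for C7-O8. The fourth side of the ring carries a bond order of 1.37 for C4-C9. Which of the two new contacts has come further? The bond order of C4-C7 at the transition state, 0.47, is larger than that of C9-O8, 0.29, and C4-C7 is further along than C9-O8 at the transition state. Measured against the whole change of each bond, C4-C7 stands at 49% of its change in bond order at the transition state; C7-O8 stands at 43% of its change in bond order; C9-O8 stands at 28% of its change in bond order. On average the three forming and breaking bonds stand at 40% of their change in bond order. And the look of the transition state as a whole? The blind forecast that the transition state would be central holds: this is a central transition state.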